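How high is the barrier of this step, and how far does the number differ from one level of theory to the next?

Let us begin with what is drawn: `C[Si](C)(C)O[C@H:6]1[CH2:9][CH:4]=[N:2]1>>C[Si](C)(C)O/[CH:6]=[N:2]/[CH:4]=[CH2:9]`. On the left stands a ring of four atoms, C6, C9, C4 and N2. C6 carries one hydrogen and an oxygen, and that oxygen links it to a silicon atom with three methyl groups, so the trimethylsilyloxy group sits directly on C6. C9 is a methylene group between C6 and C4, and C4 carries one hydrogen and is double-bonded to N2. On the right the same atoms form an open chain: the trimethylsilyloxy group stays on C6, C6 is joined to N2, N2 to C4, and C4 to the methylene end C9.

Reading one side against the other, C9-C6 breaks, C9-C4 rises to a double bond, N2-C6 rises to a double bond, and C4-N2 drops to a single bond. The step drawn here, read from left to right, is a four-electron ring opening of a 1-azetine.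

The saddle point and the minima on both sides were optimised at B3LYP-D3(BJ)/def2-SVP, and every other level here is a single point on those geometries. Three questions are open. How high is the barrier at the level of the geometries? What do the other levels give for it? And how far does each of them stand from the first number?

The level is B3LYP-D3(BJ)/def2-SVP in the gas phase and the energies are given in electronic energy, unless something else is named; a barrier is counted from the reactant at its lowest located minimum. For the opening of the ring, the calculation finds a barrier in electronic energy above the reactant at its lowest located minimum at B3LYP-D3(BJ)/def2-SVP in the gas phase that comes to 20.3 kcal/mol. The first single point omits the dispersion term and shows a barrier in electronic energy above the reactant at its lowest located minimum at B3LYP/def2-SVP//B3LYP-D3(BJ)/def2-SVP in the gas phase that comes to 20.4 kcal/mol. The second keeps the dispersion term, takes another basis set and shows a barrier in electronic energy above the reactant at its lowest located minimum at B3LYP-D3(BJ)/6-31G(d)//B3LYP-D3(BJ)/def2-SVP in the gas phase that comes to 21.4 kcal/mol. The last single point has its own functional and its own basis set, and there the computed result is a barrier in electronic energy above the reactant at its lowest located minimum at ωB97X-D/def2-TZVP//B3LYP-D3(BJ)/def2-SVP in the gas phase that comes to 23.5 kcal/mol.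

Now the open chain against the ring. The level of the geometries shows a -21.2 kcal/mol reaction energy in electronic energy between the separate, relaxed molecules of the two sides at B3LYP-D3(BJ)/def2-SVP in the gas phase. The three single points, in the same order, show a -22.3 kcal/mol reaction energy in electronic energy between the separate, relaxed molecules of the two sides at B3LYP/def2-SVP//B3LYP-D3(BJ)/def2-SVP in the gas phase, a -18.7 kcal/mol reaction energy in electronic energy between the separate, relaxed molecules of the two sides at B3LYP-D3(BJ)/6-31G(d)//B3LYP-D3(BJ)/def2-SVP in the gas phase and a -16.1 kcal/mol reaction energy in electronic energy between the separate, relaxed molecules of the two sides at ωB97X-D/def2-TZVP//B3LYP-D3(BJ)/def2-SVP in the gas phase.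

That leaves the third question, and we take the barriers in the same order. At B3LYP-D3(BJ)/def2-SVP, in electronic energy, the D3(BJ) dispersion term moves the barrier, counted from the reactant at its lowest located minimum, by 0.1 kcal/mol, which counts as about the same. On to the second single point: set against B3LYP-D3(BJ)/def2-SVP, B3LYP-D3(BJ)/6-31G(d)//B3LYP-D3(BJ)/def2-SVP raises the barrier, counted from the reactant at its lowest located minimum, by 1.1 kcal/mol, both in electronic energy in the gas phase. And for the last single point, set against B3LYP-D3(BJ)/def2-SVP, ωB97X-D/def2-TZVP//B3LYP-D3(BJ)/def2-SVP raises the barrier, counted from the reactant at its lowest located minimum, by 3.2 kcal/mol, both in electronic energy in the gas phase.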